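`CC(=O)[C:8]1=[CH:5][C@H:2](C)[S:4](=O)(=O)[CH2:3]1>>CC(=O)[C:8](/[CH:5]=[CH:2]/C)=[CH2:3].O=[S:4]=O`

`C[C@H:2]1[CH:5]=[C:8](C(=O)C(F)(F)F)[CH2:3][S:4]1(=O)=O>>C/[CH:2]=[CH:5]/[C:8](C(=O)C(F)(F)F)=[CH2:3].O=[S:4]=O`

Taken from left to right as drawn, the one reaction is a cheletropic loss of sulfur dioxide from a 3-sulfolene to a diene and so is the other.

In the acetyl member and the trifluoroacetyl member alike, the left-hand side is one molecule, a five-membered ring of C2, S4, C3, C8 and C5. S4 carries two oxygen atoms, C2 carries a methyl group, C3 is a methylene carbon, and C5-C8 is the double bond of the ring. The right-hand side of each member holds two molecules: sulfur dioxide, made up of S4 and its two oxygen atoms, and an open chain in which C3, C8, C5 and C2 stand in a row, with the methyl group on C2. Two bonds break, C2-S4 and C3-S4, and the ring is gone. C2-C5 rises to a double bond, C3-C8 rises to a double bond, and C5-C8 drops to a single bond. The one group that is changed is an acetyl group in the acetyl member and a trifluoroacetyl group in the trifluoroacetyl member. On both sides it stands on C8, an atom whose bonds change, bonded to C3 and C5; on the left-hand side C3 is the neighbour that holds S4.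

Reactants and products keep the structures optimised at B3LYP-D3(BJ)/def2-SVP, at whichever level their energy is computed; two reaction energies within 1.0 kcal/mol of each other are too close to call; otherwise the more negative one is named as the lower; either member's reaction energy is a difference between the separate, relaxed molecules of the two sides: right-hand side less left-hand side; neither the kind of energy nor the medium changes: each number is an electronic reaction energy in the gas phase.

For the reaction energy at M06-2X/def2-TZVP the calculation returns 19.4 kcal/mol for the acetyl member and 17.9 kcal/mol for the trifluoroacetyl member: a difference of 1.5 kcal/mol, and the trifluoroacetyl member lies lower.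

The acetyl member has a reaction energy of 20.2 kcal/mol at ωB97M-V/def2-TZVP, the trifluoroacetyl member one of 18.8 kcal/mol: the trifluoroacetyl member is lower in reaction energy by 1.4 kcal/mol.

Run the trifluoroacetyl member's reaction forwards and the acetyl member's backwards, on paper: the energy of that exchange is the trifluoroacetyl member's reaction energy less the acetyl member's.

The step from M06-2X/def2-TZVP to ωB97M-V/def2-TZVP changes the reaction energy of the acetyl member by +0.8 kcal/mol and that of the trifluoroacetyl member by +0.9 kcal/mol; the difference between the two changes by 0.1 kcal/mol, from -1.5 kcal/mol to -1.4 kcal/mol.

From 293 reactions of this class 397 pairs were formed and counted: the median sizes are 0.9 kcal/mol for the shift of a reaction energy and 0.2 kcal/mol for the change of a difference; in eight pairs out of ten the change stays at 0.5 kcal/mol or less; 300 pairs can be ranked at M06-2X/def2-TZVP, and at ωB97M-V/def2-TZVP the ranking is unchanged in 285, reversed in none and lost, as too close, in 15; this pair is part of that count.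

Looking ahead to the next pair of this class, the difference at ωB97M-V/def2-TZVP can be put equal to the one at M06-2X/def2-TZVP, a rule that is off by 0.5 kcal/mol or less eight times out of ten; the lower member stays the lower in 285 of 300 pairs that can be ranked; for a single reaction energy the median shift is 0.9 kcal/mol, two times the difference's 0.2 kcal/mol or more; what is measured is the change of level, not the error of either level.

Held against that rule, this pair's difference changes by 0.1 kcal/mol, within the rule's 0.5 kcal/mol; and the trifluoroacetyl member keeps the lower reaction energy from M06-2X/def2-TZVP to ωB97M-V/def2-TZVP.

How often such an estimate holds was counted on some computed cases of the class; for further cases it may hold less often.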